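`C[C@@]12[C:2](=O)[CH2:8][C@@H:7]1[NH:9]2`

Bonds to make and break, by label: N9-C2, C8-C2 and N9-C7, with C7-C8 as the one that changes order, in this step: `C[C@@]12[C:2](=O)[CH2:8][C@@H:7]1[NH:9]2>>C[C@]1([CH:7]=[CH2:8])[C:2](=O)[NH:9]1`. The bonds that change in this step: a carbon-nitrogen bond forms, a carbon-carbon bond breaks, a carbon-nitrogen bond breaks and a carbon-carbon single bond becomes a double bond; the members of its class, steps that start from one molecule, drawn from two public data sets and recomputed here, share this pattern. For the class it counts which bonds change and which of them share an atom, nothing else in the molecule; no member has more than 10 non-hydrogen atoms.

The reactant is a fused bicycle built around one unlabelled quaternary carbon that carries a methyl group. The aziridine ring is that carbon, C7 and N9. The cyclobutanone ring is that carbon, C2, C8 and C7, and the two rings share the bond from the quaternary carbon to C7. C2 is the ketone carbon, double-bonded to its oxygen, with the quaternary carbon and C8 as ring neighbours. C8 is a methylene carbon between C2 and C7. C7 bears one hydrogen, and N9 bears one hydrogen.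

N9-C2 forms, joining the ring nitrogen to the ketone carbon. C8-C2 breaks, taking the methylene carbon off the carbonyl. N9-C7 breaks, opening the aziridine at C7. C7-C8 rises to a double bond. New in the product are a three-membered aziridinone ring of the quaternary carbon, C2 and N9, with C2 now an amide carbonyl carbon, and a vinyl group on the quaternary carbon, with one hydrogen on C7 and two on C8.

The two barriers told here count from the minimum at the reactant end of the path; in this class one molecule passes through the saddle point; all at B3LYP-D3(BJ)/def2-SVP in the gas phase, the geometries and harmonic frequencies too. The energy that vibrations keep at absolute zero, the zero-point energy, differs between starting point and saddle point: that difference is added to the electronic barrier. This step's barrier goes from 68.2 kcal/mol in electronic energy to 65.2 kcal/mol with zero-point energy: by -3.0 kcal/mol. 387 steps counted for the class: a median correction of -2.6 kcal/mol, four in five between -3.4 kcal/mol and -1.6 kcal/mol; this step's correction lies inside that range. To estimate a further step of this class, take 2.6 kcal/mol off its electronic barrier and expect to be within 1.0 kcal/mol, as for at least four in five counted steps. The rule's answer for this step is 65.6 kcal/mol, the calculated barrier 65.2 kcal/mol; they part by 0.4 kcal/mol: inside the margin.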